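Two cyano groups and a chlorophenyl group, its chlorine ortho to the point of attachment, sit on the reacting atoms of this step: `N#C[C:8]1=[C:9](C#N)[C@@:7]2(c3ccccc3Cl)[CH:10]=[CH:3][C@@H:6]1[CH2:4][CH2:5]2>>N#C[c:8]1[c:9](C#N)[c:7](-c2ccccc2Cl)[cH:10][cH:3][cH:6]1.[CH2:4]=[CH2:5]`. As drawn, from left to right, this step is a retro-Diels-Alder loss of an alkene from a bicyclooctadiene to an arene.

What is the reactant? It is a bicycle with two bridgeheads, C6 and C7, joined by three two-carbon bridges. One bridge is C8 and C9, joined by a double bond. One is C3 and C10, also joined by a double bond. The third is C4 and C5, joined by a single bond. C6 is bonded to C8, C3 and C4; C7 is bonded to C9, C10 and C5.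

What does each atom carry? C6 bears one hydrogen. C7 bears the chlorophenyl group and no hydrogen. C8 and C9 each bear a cyano group, and each of the two stands next to a bridgehead. C3 and C10 bear one hydrogen each, and C4 and C5 are methylene carbons.

Which bonds break? Two do, one at each bridgehead: C7-C5 and C6-C4. C4-C5 rises to a double bond, and that bridge leaves as ethene, `C=C`.

What happens in the two remaining bridges? C7-C9, C7-C10, C8-C6 and C6-C3 each gain double-bond character. The drawn double bonds C9-C8 and C3-C10 lose double-bond character.

What is new in the other product, `N#C[c:8]1[cH:6][cH:3][cH:10][c:7](-c2ccccc2Cl)[c:9]1C#N`? It holds a benzene ring of six carbons, with neighbouring cyano groups on C8 and C9 and the chlorophenyl group on C7.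

Counted from the reactant at its lowest located minimum: electronic energies, gas phase, geometries from B3LYP-D3(BJ)/def2-SVP throughout. From B3LYP-D3(BJ)/def2-SVP to B3LYP-D3(BJ)/def2-TZVP this step's barrier goes from 30.0 kcal/mol to 27.1 kcal/mol: by -2.9 kcal/mol. The 112 steps of its class computed alike show -2.5 kcal/mol in the median for that change, eight of ten between -2.8 kcal/mol and -2.1 kcal/mol: this step lies under the lower end of that span. The barrier at B3LYP-D3(BJ)/def2-SVP with the class's median added came within 0.4 kcal/mol of the barrier at B3LYP-D3(BJ)/def2-TZVP in eight of ten or more of these steps: allow for as much on a next step of the class. For this step the sum is 27.5 kcal/mol and the barrier at B3LYP-D3(BJ)/def2-TZVP 27.1 kcal/mol: 0.4 kcal/mol apart, within the allowance; the allowance is the longer of the span's two sides, so a step beyond the span's nearer end can still lie within the allowance; with nothing added the two barriers lie 2.9 kcal/mol apart; this step is itself among the 112 steps counted. B3LYP-D3(BJ)/def2-TZVP puts this step's barrier too low: on the same geometries ωB97M-V/def2-TZVP gives 36.3 kcal/mol.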